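Take the two partners as drawn: `C[CH2:4][OH:9]` and `C[C:5](C)=[N:6]c1cc(F)cc(F)c1`. You can read the groups straight off. C4 carries a methyl group, H4 and a further hydrogen, and it is joined to O9, which bears H9. C5 carries two methyl groups and is double-bonded to N6, and N6 bears a phenyl ring with two fluorines. The step as a whole is `C[CH2:4][OH:9].C[C:5](C)=[N:6]c1cc(F)cc(F)c1>>C[CH:4]=[O:9].C[CH:5](C)[NH:6]c1cc(F)cc(F)c1`. As drawn, from left to right, this step is an uncatalysed transfer of two hydrogens from an alcohol to an imine.

Which bonds have to change? H4-C5 and H9-N6 form, while H4-C4 and O9-H9 break. C4-O9 rises to a double bond and C5-N6 drops to a single bond.

What would a forecaster make of this? The forecaster reasoned that no metal or acid would be there to help, so the organic framework alone would have to carry the barrier. The two methyl groups on C5 should resist hydride addition. The fluorinated ring should make C5 more electrophilic and N6 less basic. The forecaster judged that these two effects would roughly cancel, and it expected a high barrier. The forecaster thought N6 would be the best acceptor available. A proton moving to N6 should put positive character on C5 and ease the hydride shift, so O9-H9 should loosen before H4-C5 forms. The forecaster assumed no strong drive either way, and it expected the transition state to lie midway along the path. The forecaster pictured one stage with no intermediate.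

Now to the calculation. Here the level is B3LYP-D3(BJ)/def2-SVP in the gas phase, energies are told in electronic energy and a barrier is measured from the complex of the two partners, save where something else is named, and the bond orders are of Wiberg's kind, in the IAO basis.

Put your eye on H4 and H9. 1% of the way along the stretch of the path in which the bonds change, the electronic energy at B3LYP-D3(BJ)/def2-SVP in the gas phase lies 10.3 kcal/mol above the complex of the two partners; H4-C5 measures 1.95 Å (bond order 0.04), H9-N6 measures 1.65 Å (0.14), H4-C4 measures 1.10 Å (0.91), O9-H9 measures 0.99 Å (0.73).

Where does the transition state lie? The transition state comes at 49% of the stretch of the path in which the bonds change. The blind forecast that the transition state would be central holds: the four forming and breaking bonds have made 52% of their change in bond order at the transition state, on average: by that measure (under 40% early, over 60% late) it is central; where it lies on the way, in per cent of the stretch, is another measure. Now compare O9-H9 with H4-C5: at the transition state, H4-C5 is less advanced than O9-H9.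

Do these two bonds change together or one after the other? The blind forecast that O9-H9 would change before H4-C5 along the path has the numbers leaning in its favour: they put O9-H9 ahead, though not by enough on every measure for a firm call.

And how many stages does the path have? The forecast that the path would run in one stage holds: the path has a single stage.

How high is the climb? The calculation gives a 36.7 kcal/mol barrier in electronic energy above the complex of the two partners at ωB97M-V/def2-TZVP//B3LYP-D3(BJ)/def2-SVP in the gas phase. Beside it stands a 30.0 kcal/mol barrier in electronic energy above the complex of the two partners at B3LYP-D3(BJ)/def2-SVP in the gas phase. The blind forecast of 40.0 kcal/mol for the barrier in electronic energy above the complex of the two partners at B3LYP-D3(BJ)/def2-SVP in the gas phase came out 10.0 kcal/mol too high.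

Turn to H4 and H9 once more. 51% of the way along the stretch of the path in which the bonds change, the electronic energy at B3LYP-D3(BJ)/def2-SVP in the gas phase lies 29.9 kcal/mol above the complex of the two partners; H4-C5 measures 1.49 Å (bond order 0.36), H9-N6 measures 1.11 Å (0.64), H4-C4 measures 1.29 Å (0.55), O9-H9 measures 1.42 Å (0.24).

From the point at 51% of that stretch the energy has 37.0 kcal/mol yet to fall to the minimum at the product end of the path. The whole path comes to a reaction energy of -7.1 kcal/mol in electronic energy between the minima at the two ends of the path at B3LYP-D3(BJ)/def2-SVP in the gas phase. At this level and between these minima, the step runs further downhill than the forecaster's assumption of no strong drive either way would suggest.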